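Question: for the step `C[CH:9]=[CH2:6].N[C:1](=O)[CH:7]=[CH2:2]>>C[CH2:9][CH2:6][C:1](N)=O.[CH:2]#[CH:7]`, how high is the barrier, how long are the two forming bonds at the saddle point, and where on the path does the saddle point lie?

The forecaster could see the drawn structures, the list of bonds that change, the method and the medium. It saw no energy, no distance and no bond order. To fix the names, partner A is `[CH2:2]=[CH:7][C:1](N)=O`, which bears C1, C2, H2 and C7, and partner B is `[CH2:6]=[CH:9]C`, which bears C6 and C9. Read off the drawings, two bonds form, C9-H2 and C6-C1, and two bonds break, C2-H2 and C1-C7. The reacting atoms C9, C6, C1, C7, C2 and H2 close a ring of six atoms at the transition state. The carboxamide group and one hydrogen move from partner A to partner B. The two products are `C#C` and `CCCC(N)=O`.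

The forecaster pictured a cyclic group transfer in which the amide fragment and the hydrogen would cross over while the two-carbon remainder collapses to the alkyne. It reasoned that making a triple bond out of a vinyl unit should cost energy, so the products should lie above the reactant complex. The forecaster thought that the amide group would give no help to the transfer. It reasoned that the methyl group would steady the carbon receiving the hydrogen only weakly. The forecaster argued that an energy-consuming change with a carbon-carbon single bond breaking inside the ring should give a barrier above that of an ordinary ene reaction. It concluded that the saddle point should be shifted toward the products. The new carbon-carbon bond was expected to be fairly short, and the hydrogen was expected to be already on its way to its new carbon.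

Now the geometry. The optimised saddle point has C9-H2 at 1.36 Å at the transition state, on the way to C9-H2 at 1.10 Å at the product end of the path. The blind forecast of 1.38 Å for C9-H2 at the transition state is 0.02 Å longer than the calculated value and counts as a hit. The hydrogen leaves from C2-H2 at 1.09 Å at the reactant end of the path and stands with C2-H2 at 1.27 Å at the transition state. The carbon-carbon contact comes next: the structure shows C6-C1 at 1.66 Å, against C6-C1 at 1.52 Å at the product end of the path. On this distance, the blind forecast of 2.08 Å for C6-C1 at the transition state is 0.42 Å longer than the calculated value. The bond that releases the amide carbon goes from C1-C7 at 1.50 Å at the reactant end of the path to C1-C7 at 1.80 Å at the transition state. The saddle point has a single imaginary frequency of 893i cm-1; in that motion C9-H2 makes up 55% of the stretching of the four forming and breaking bonds in the imaginary mode, and C2-H2 makes up 37% of the stretching of the four forming and breaking bonds in the imaginary mode.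

How far has each bond come? A word on terms: by bond order is meant the Wiberg bond order in the IAO basis, by charge the IAO charge, at B3LYP-D3(BJ)/def2-SVP. For the carbon-carbon bond, C6-C1 has made 79% of its change in bond order at the transition state. For the hydrogen, C9-H2 has made 44% of its change in bond order, and C2-H2 has made 45% of its change in bond order. For the bond to the vinyl carbon, C1-C7 has made 42% of its change in bond order. As for sequence, along the path C9-H2 lags behind C6-C1, and along the path C6-C1 changes before C1-C7. Over the set, on average the four forming and breaking bonds stand at 52% of their change in bond order at the transition state. The blind forecast that the transition state would be late does not hold: the saddle point is central.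

Last the energies. As a convention, energies are given in electronic energy at ωB97M-V/def2-TZVP//B3LYP-D3(BJ)/def2-SVP in the gas phase, unless something else is named, and a barrier is counted from the complex of the two partners. The two ends of the path are separated by a 15.8 kcal/mol reaction energy in electronic energy between the minima at the two ends of the path at ωB97M-V/def2-TZVP//B3LYP-D3(BJ)/def2-SVP in the gas phase. Bringing the partners into the shape of the saddle point has its price, and the electronic distortion energy of partner B at B3LYP-D3(BJ)/def2-SVP in the gas phase, 37.2 kcal/mol, is smaller than that of partner A, 76.1 kcal/mol. Set against this is an electronic interaction energy of -32.4 kcal/mol between the two distorted partners at the transition state at B3LYP-D3(BJ)/def2-SVP in the gas phase. For the climb itself the calculation finds a barrier in electronic energy above the complex of the two partners at M06-2X/def2-TZVP//B3LYP-D3(BJ)/def2-SVP in the gas phase that comes to 87.9 kcal/mol. The reference method yields a barrier in electronic energy above the complex of the two partners at ωB97M-V/def2-TZVP//B3LYP-D3(BJ)/def2-SVP in the gas phase that comes to 89.0 kcal/mol. The blind forecast of 52.0 kcal/mol for the barrier in electronic energy above the complex of the two partners at ωB97M-V/def2-TZVP//B3LYP-D3(BJ)/def2-SVP in the gas phase lies 37.0 kcal/mol under the calculated value.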